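Student: What should I write down for the barrier of this step, and what can I carry over to a further step of its kind?

Tutor: Begin with the groups as drawn in `O=[S@:7]1[CH2:4][C:5](c2c(F)c(F)c(F)c(F)c2F)=[CH:9][CH2:2][O:8]1>>O=[S:7]=[O:8].Fc1c(F)c(F)c([C:5](=[CH2:4])[CH:9]=[CH2:2])c(F)c1F`: C5 carries a pentafluorophenyl group, its neighbour C4 is a methylene bonded to S7, and S7 carries an oxygen outside the ring and is drawn as a stereocentre.

The step drawn here, read from left to right, is a retro-hetero-Diels-Alder loss of sulfur dioxide from a sultine to a diene.

Take the sultine atom by atom. Its six-membered ring runs from S7 through C4, C5, C9 and C2 to O8, and O8 closes back onto S7. C5 and C9 share the one carbon-carbon double bond of this ring, and C9 bears a single hydrogen. C2 is the second methylene, and it links C9 to the ring oxygen O8. S7 has three neighbours: C4, O8 and the outer oxygen. The aryl ring has fluorine at all five free positions, two of them on the carbons flanking the one bonded to C5.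

Two bonds break in this step, C4-S7 and C2-O8, and no bond forms between atoms that were apart. C5-C9 drops to a single bond. C4-C5 rises to a double bond, and C9-C2 does likewise. O8-S7 also rises to a double bond. At the saddle point the reacting atoms form a ring of six atoms, endo by shape. The products are sulfur dioxide, with S7 now bearing two oxygens and no carbon, and an open-chain diene with terminal methylene ends at C4 and C2.

Both barriers count from the reactant at its lowest located minimum, at B3LYP-D3(BJ)/def2-SVP, with geometries and harmonic frequencies of that level, as an ideal gas at 298.15 K and 1 atm; in this class one molecule passes through the saddle point.

Three terms lead from the electronic barrier to the free energy of activation: zero-point energy, thermal enthalpy, and minus the temperature times the entropy, each as a change.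

A correction of -1.4 kcal/mol leads from this step's barrier of 21.1 kcal/mol in electronic energy to 19.7 kcal/mol in free energy.

The class is counted over 324 steps: their median correction is -1.9 kcal/mol, and four in five of them fall between -2.3 kcal/mol and -1.2 kcal/mol; the step told here lies inside that range.

On a further step of the class take 1.9 kcal/mol off the electronic barrier and keep a margin of 0.7 kcal/mol: that held in at least four of five counted steps.

Applied here the rule yields 19.2 kcal/mol, the calculation 19.7 kcal/mol; that leaves 0.5 kcal/mol, which is inside the margin.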